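`Br[C:5]([CH:4]=[CH2:9])=[CH2:3].C[CH:2]=[O:8]`

What does exchanging the methyl group on C2 of the aldehyde for a trifluoromethyl group do to its ring closure with the diene `[CH2:9]=[CH:4][C:5](=[CH2:3])Br`?

The diene carries a bromine on C5, and its two ends are the methylene carbons C3 and C9. C4 stands between C5 and C9 and bears only hydrogen. The partners are the aldehydes `C[CH:2]=[O:8]` and `[O:8]=[CH:2]C(F)(F)F`, whose carbonyl group supplies C2 and O8. The two bonds that form are C9-C2 and C3-O8, and they close the six-membered rings of `C[C@H:2]1[CH2:9][CH:4]=[C:5](Br)[CH2:3][O:8]1` and `FC(F)(F)[C@@H:2]1[CH2:9][CH:4]=[C:5](Br)[CH2:3][O:8]1`. In the same step C2-O8, C9-C4 and C5-C3 each drop to a single bond, and C4-C5 rises to a double bond. The changed group sits directly on C2, an atom that gains a bond. The diene is the same in both members.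

The forecaster reasoned that the bromine would still leave C9 nucleophilic, and it expected the filled orbital of the diene and the empty orbital of the carbonyl to govern the step. It reasoned that the methyl group would donate into the carbonyl and weaken that interaction. It thought that the trifluoromethyl group would pull electron density from C2 and lower the empty orbital. The forecaster expected the trifluoromethyl member to have the lower barrier, and it guessed a figure for the gap.

Barriers are counted from the separated molecules; unless something else is named they are given in electronic energy, in the gas phase, at ωB97M-V/def2-TZVP//B3LYP-D3(BJ)/def2-SVP. Each member's transition state is the exo one; the endo paths are not compared here. The blind forecast that the trifluoromethyl member would have the lower barrier holds: the barrier in electronic energy above the separated molecules at ωB97M-V/def2-TZVP//B3LYP-D3(BJ)/def2-SVP in the gas phase for the methyl member, 28.8 kcal/mol, is higher than that for the trifluoromethyl member, 19.8 kcal/mol. In the calculation, the barrier in electronic energy above the separated molecules at ωB97M-V/def2-TZVP//B3LYP-D3(BJ)/def2-SVP in the gas phase of the trifluoromethyl member lies 9.0 kcal/mol below that of the methyl member. As to the size of that gap, the blind forecast of 5.0 kcal/mol for the gap by which the trifluoromethyl member would lie below the other, both barriers taken in electronic energy above the separated molecules at ωB97M-V/def2-TZVP//B3LYP-D3(BJ)/def2-SVP in the gas phase, came out 4.0 kcal/mol too small.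

Turning to the two transition states, bond orders are Wiberg bond orders in the IAO basis and charges are IAO charges, at B3LYP-D3(BJ)/def2-SVP. At C2, the atom that carries the changed group, the charge on C2 at the transition state of the trifluoromethyl member, 0.11 e, is more negative than that at the transition state of the methyl member, 0.17 e. Over the two forming bonds and the other reacting atoms, the two members are about the same in the mean share of their change in bond order that the two forming bonds have made, the charge on C9, the charge on C3, the charge on O8 and the synchronicity, all at the transition state.

For where the step ends, the reaction energy in electronic energy between the separate, relaxed molecules of the two sides at ωB97M-V/def2-TZVP//B3LYP-D3(BJ)/def2-SVP in the gas phase for the methyl member, -28.2 kcal/mol, is higher than that for the trifluoromethyl member, -36.5 kcal/mol. For comparison, the barrier in electronic energy above the separated molecules at B3LYP-D3(BJ)/def2-SVP in the gas phase for the methyl member, 23.5 kcal/mol, is higher than that for the trifluoromethyl member, 13.5 kcal/mol.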